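`CC[C:7](=[O:5])/[CH:2]=[C:3](/C)[O:8][C:4](=O)COC(C)=O`

The bond to be made is O5-C4 and the bond to be broken is O8-C4, in the reaction `CC[C:7](=[O:5])/[CH:2]=[C:3](/C)[O:8][C:4](=O)COC(C)=O>>CC/[C:7]([O:5][C:4](=O)COC(C)=O)=[CH:2]/[C:3](C)=[O:8]`. The step drawn here, read from left to right, is a 1,5-shift of an acyl group between the two oxygens of an enol ester of a 1,3-dicarbonyl compound.

The reactant is one open-chain molecule, and its reacting backbone runs from C7 through C2 to C3. C7 is a carbonyl carbon that carries an ethyl group and a double bond to O5. C2 bears one hydrogen and stands in a double bond to C3. C3 carries a methyl group and O8. O8 is the ester oxygen that links C3 to C4, and C4 is the carbonyl carbon of the acyl group. Beyond C4 stands a methylene group, whose oxygen bears an acetyl group. This acetate end carries no label, and none of its bonds changes. As drawn, C7 and O8 stand on the same side of the C2-C3 double bond, and O5 and O8 occupy the two ends of the reacting chain.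

The acyl group is the one unit that changes its point of attachment: O8-C4 breaks and O5-C4 forms. Along the backbone, the double bonds change places. O5-C7 drops to a single bond, C7-C2 rises to a double bond, C2-C3 drops to a single bond, and C3-O8 rises to a double bond. The ethyl group, the methyl group and the hydrogen on C2 stay on their carbons, and no atom on either side bears a formal charge.

The product is an isomer of the reactant. Its new O5-C4 bond makes O5 the ester oxygen, now on C7, while O8 is a carbonyl oxygen on C3. As drawn, O5 and C3 stand on the same side of the new C7-C2 double bond.

Counted from the reactant at its lowest located minimum; in this class one molecule passes through the saddle point; all at B3LYP-D3(BJ)/def2-SVP, geometries and harmonic frequencies too, as an ideal gas at 298.15 K and 1 atm. Added here are the changes in zero-point energy and thermal enthalpy and the entropy term, which is minus the temperature times the change in entropy. A correction of -0.2 kcal/mol leads from 14.9 kcal/mol in electronic energy to 14.7 kcal/mol in free energy. Over 213 counted reactions of the class: a median of +0.7 kcal/mol, -0.2 kcal/mol to +1.6 kcal/mol for four in five; here it lies at the lower end of that range. For a further reaction of the class: its electronic barrier plus 0.7 kcal/mol, margin 0.9 kcal/mol: enough in at least four of five counted reactions. Here: 14.9 kcal/mol plus 0.7 kcal/mol makes 15.6 kcal/mol, against 14.7 kcal/mol computed: 0.9 kcal/mol apart, inside the margin.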